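`C[C:7](C)=[CH:1][N:8]=[C:6]=N`

The bonds to be made and broken lie among C1, C6, C7 and N8, in the reaction as drawn: `C[C:7](C)=[CH:1][N:8]=[C:6]=N>>[H]/N=[C:6]1/[N:8]=[CH:1][C:7]1(C)C`. What changes in this step is this: a carbon-carbon bond forms, a carbon-nitrogen single bond becomes a double bond, a carbon-carbon double bond becomes a single bond and a carbon-nitrogen double bond becomes a single bond; the class of this step holds steps that start from one molecule, taken from a public data set and computed anew, that share one pattern of such changes with it. For the class it counts which bonds change and which of them share an atom, nothing else in the molecule; no member has more than 10 non-hydrogen atoms. The reactant is a carbodiimide, a carbon atom with a double bond to each of two nitrogen atoms. That central carbon is C6. One of its nitrogens, N8, carries the alkenyl group; the other is unlabelled and bears one hydrogen. The alkene runs from C1, which bears one hydrogen and is bonded to N8, to C7, which bears two methyl groups and no hydrogen. C7 and C6 stand at the two ends of the chain C7, C1, N8, C6 and are unbonded in the reactant. The new bond C7-C6 forms between them. C7-C1 drops to a single bond, C1-N8 rises to a double bond, and N8-C6 drops to a single bond. At the saddle point the reacting atoms form a ring of four atoms. The product holds a new four-membered ring of three carbons and one nitrogen. In it C7 is a quaternary carbon between C1 and C6, C1 is an imine carbon with its hydrogen, N8 bears no hydrogen, and C6 carries the imine nitrogen outside the ring. Both barriers are electronic energies in the gas phase, counted from the minimum at the reactant end of the path, on geometries from B3LYP-D3(BJ)/def2-SVP. 46.4 kcal/mol at M06-2X/def2-TZVP, 43.3 kcal/mol at ωB97M-V/def2-TZVP: this step's barrier moves by -3.1 kcal/mol between the two. The class's own record, 289 steps computed alike: a median move of -2.1 kcal/mol, eight of ten from -2.8 kcal/mol to -1.5 kcal/mol: this step lies under the lower end of that span. For a next step computed alike expect the barrier at ωB97M-V/def2-TZVP within 0.7 kcal/mol of its barrier at M06-2X/def2-TZVP plus the class's median: it held in eight of ten or more of these steps. With nothing added this step's barriers at M06-2X/def2-TZVP and at ωB97M-V/def2-TZVP lie 3.1 kcal/mol apart; the sum with the median, 44.3 kcal/mol, is 1.0 kcal/mol off, outside the allowance. The 289 steps counted include this step.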